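Notes to self on one fluorinated diene and four rival paths. Start with the drawing: `F[C@@H:2]([CH:4]=[CH2:3])[CH2:7][C:8](c1ccccc1)=[CH2:1]`. C2 carries the fluorine and sits between C4 and C7. C4 is the inner carbon of a vinyl group whose end is C3. C7 is a methylene joined to C8, and C8 carries the phenyl group and a double bond to the methylene end C1. The fluorine therefore sits on a carbon next to one double bond, and the phenyl group sits right on the other.

The step as drawn, with the E-alkene as product: `F[C@@H:2]([CH:4]=[CH2:3])[CH2:7][C:8](c1ccccc1)=[CH2:1]>>F/[CH:2]=[CH:4]/[CH2:3][CH2:1][C:8](c1ccccc1)=[CH2:7]`. C3-C1 forms and C2-C7 breaks in the same step. C4-C2 rises to a double bond, C7-C8 rises to a double bond, and C3-C4 and C8-C1 each drop to a single bond. The fluorine ends up on the new double bond between C2 and C4, and the phenyl group stays on C8, now double-bonded to C7. The product can be the E-alkene `C=C(CC/C=C/F)c1ccccc1` or the Z-alkene `C=C(CC/C=C\F)c1ccccc1`.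

All four paths make and break the same bonds, through a ring of six reacting atoms. They go by different names: chair E-alkene, chair Z-alkene, boat Z-alkene, boat E-alkene. Chair or boat says how those six atoms lie at the saddle point, roughly as in the chair or the boat form of cyclohexane. E or Z says which alkene comes out.

The forecaster reasoned that a chair would avoid the eclipsing of the two allyl fragments and the repulsion between C4 and C8 that a boat would suffer. It expected that both chair paths would lie well below both boat paths. The forecaster reasoned that a pseudoequatorial fluorine on C2 would keep clear of the other allyl fragment and would deliver the E-alkene. It thought that the Z-alkene would need a pseudoaxial fluorine and would cost a little more with either shape. The forecaster expected that the barriers would rise in the order chair E-alkene, chair Z-alkene, boat E-alkene, boat Z-alkene.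

Unless the sentence names something else, read every energy as electronic energy at ωB97M-V/def2-TZVP on geometries from B3LYP-D3(BJ)/def2-SVP in the gas phase and every barrier as measured from the reactant at its lowest located minimum. On the four barriers, the blind forecast that the barriers would rise in the order the chair E-alkene path, the chair Z-alkene path, the boat E-alkene path and the boat Z-alkene path holds as far as the calculation tells them apart: in rising order of the barrier in electronic energy above the reactant at its lowest located minimum at ωB97M-V/def2-TZVP//B3LYP-D3(BJ)/def2-SVP in the gas phase: the chair E-alkene path, 37.8 kcal/mol, and the chair Z-alkene path, 38.4 kcal/mol, about the same; the boat Z-alkene path, 46.0 kcal/mol, and the boat E-alkene path, 46.4 kcal/mol, about the same.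

In the calculation, for the chair pair, the barrier in electronic energy above the reactant at its lowest located minimum at ωB97M-V/def2-TZVP//B3LYP-D3(BJ)/def2-SVP in the gas phase of the chair E-alkene path and that of the chair Z-alkene path lie 0.6 kcal/mol apart, which counts as about the same. The chair E-alkene path and the chair Z-alkene path lie too close to name a winner. Setting chair beside boat for the E-alkene, the barrier in electronic energy above the reactant at its lowest located minimum at ωB97M-V/def2-TZVP//B3LYP-D3(BJ)/def2-SVP in the gas phase of the chair E-alkene path lies 8.6 kcal/mol below that of the boat E-alkene path. Crossing over to the Z-alkene boat, the barrier in electronic energy above the reactant at its lowest located minimum at ωB97M-V/def2-TZVP//B3LYP-D3(BJ)/def2-SVP in the gas phase of the boat Z-alkene path lies 8.2 kcal/mol above that of the chair E-alkene path. The whole series spans a range of 8.6 kcal/mol between the lowest and the highest value of the barrier in electronic energy above the reactant at its lowest located minimum at ωB97M-V/def2-TZVP//B3LYP-D3(BJ)/def2-SVP in the gas phase in the series. As for the end points of the paths, in rising order of the reaction energy in electronic energy between the reactant and the product, each at its lowest located minimum at ωB97M-V/def2-TZVP//B3LYP-D3(BJ)/def2-SVP in the gas phase: the chair E-alkene path, 0.7 kcal/mol, and the boat Z-alkene path, 0.8 kcal/mol, and the chair Z-alkene path, 0.9 kcal/mol, and the boat E-alkene path, 1.4 kcal/mol, about the same.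

A note for the transition states: by bond order is meant the Wiberg bond order in the IAO basis, at B3LYP-D3(BJ)/def2-SVP. Chair paths now: the two forming and breaking bonds have made 50% of their change in bond order on average at the transition state of the chair E-alkene path, and the two forming and breaking bonds have made 53% of their change in bond order on average at the transition state of the chair Z-alkene path. For the boat paths, the two forming and breaking bonds have made 49% of their change in bond order on average at the transition state of the boat Z-alkene path, and the two forming and breaking bonds have made 50% of their change in bond order on average at the transition state of the boat E-alkene path. The transition state is central in all four paths.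

Those are averages, and the computed shares of the two bonds come apart. For the forming bond, in rising order of the share of its change in bond order that C3-C1 has made at the transition state: the boat Z-alkene path, 42%, and the boat E-alkene path, 43%, about the same; the chair E-alkene path, 69%, and the chair Z-alkene path, 71%, about the same. For the breaking bond, in rising order of the share of its change in bond order that C2-C7 has made at the transition state: the chair E-alkene path, 30%, and the chair Z-alkene path, 34%, about the same; the boat E-alkene path, 57%, and the boat Z-alkene path, 57%, about the same. Taking the chair paths singly, C3-C1 is further along than C2-C7 at the transition state of the chair E-alkene path, and at the transition state of the chair Z-alkene path, C2-C7 is less advanced than C3-C1. One index puts the two bonds into a single number: in rising order of the synchronicity at the transition state: the chair E-alkene path, 0.60, and the chair Z-alkene path, 0.64, about the same; the boat Z-alkene path, 0.85, and the boat E-alkene path, 0.87, about the same.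

Does the share of its change made by C3-C1 at the transition state go along with the barrier?

Among the four paths, in every pair that differs in both, the lower barrier in electronic energy above the reactant at its lowest located minimum at ωB97M-V/def2-TZVP//B3LYP-D3(BJ)/def2-SVP in the gas phase goes with the larger share of its change in bond order that C3-C1 has made at the transition state.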